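The forecaster had the drawn structures, the list of bonds that change, and the name of the method. It had no energy, no distance and no bond order from the calculation.

What do the drawings say? As to the two molecules, partner A is `[CH2:7]=[CH:2][C:1](=[CH2:9])C(F)(F)F`, which bears C1, C2, C7 and C9, and partner B is `O=C1[CH:4]=[CH:6]CO1`, which bears C4 and C6. Partner A is a chain of four carbons, C9, C1, C2 and C7, with a trifluoromethyl group on C1. Partner B is a five-membered lactone ring in which C4 is bonded to the carbonyl carbon and C6 to the ring methylene. C7-C4 forms and C9-C6 forms, so a new six-membered carbocycle is fused onto the lactone. The whole change is `FC(F)(F)[C:1]([CH:2]=[CH2:7])=[CH2:9].O=C1OC[CH:6]=[CH:4]1>>O=C1OC[C@@H:6]2[CH2:9][C:1](C(F)(F)F)=[CH:2][CH2:7][C@H:4]12`.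

How high should the barrier be? The forecaster reasoned that the ester group withdraws electron density from the alkene of the lactone. It reasoned that the trifluoromethyl group withdraws as well, and that this should weaken the four-carbon chain as a donor. The forecaster concluded that both molecules would be poor in electrons, so the match of their orbitals should be mediocre. It expected an added entropy cost for bringing two molecules together, and the guessed barrier was set on that reasoning.

How long should the two new bonds be at the saddle point? The forecaster thought that C6 would be the more electrophilic end of the alkene. It expected C9-C6 to be the shorter of the two contacts and C7-C4 the longer. The forecaster argued that the trifluoromethyl group should take some nucleophilic character from C9, so the difference between the two lengths was expected to stay moderate.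

Where on the path should the saddle point lie? The forecaster reasoned that an exergonic reaction with such a barrier should have a transition state near the middle of the path.

Now the calculation, geometry first. In it the path runs in one stage, through an endo saddle point whose reacting atoms form a ring of six atoms. The optimised saddle point has a C7-C4 distance of 2.34 Å at the transition state. For this contact, the forecast of 2.32 Å for C7-C4 came out 0.02 Å too short, which counts as a hit. The other new bond appears with a C9-C6 distance of 2.19 Å. The forecast of 2.18 Å for C9-C6 came out 0.01 Å too short, which counts as a hit.

What does the climb cost? A convention comes before the energies: the level is ωB97M-V/def2-TZVP//B3LYP-D3(BJ)/def2-SVP in the gas phase and the energies are given in free energy (harmonic, 1 atm), unless something else is named; a barrier is counted from the separated molecules. The computed result is a barrier in free energy (harmonic, 1 atm) above the separated molecules at ωB97M-V/def2-TZVP//B3LYP-D3(BJ)/def2-SVP in the gas phase that comes to 33.6 kcal/mol. On the height, the blind forecast of 30.0 kcal/mol for the barrier in free energy (harmonic, 1 atm) above the separated molecules at ωB97M-V/def2-TZVP//B3LYP-D3(BJ)/def2-SVP in the gas phase came out 3.6 kcal/mol too low.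

How far have the bonds come at that point? Throughout, by bond order is meant the Wiberg bond order in the IAO basis, by charge the IAO charge, at B3LYP-D3(BJ)/def2-SVP. By this count C7-C4 stands at 29% of its change in bond order at the transition state, and C9-C6 stands at 38% of its change in bond order. Over the pair, on average the two forming bonds stand at 34% of their change in bond order. Concerning the place of the saddle point on the path, the blind forecast that the transition state would be central does not hold: the saddle point is early.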